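Here is the step: `CC[N:4]=[N+:2]=[N-:1].N#CC[C:3]1=[CH:8]CCCC1>>CC[N:4]1[N:2]=[N:1][C@@H:8]2CCCC[C@:3]12CC#N`. I start with what sits around the reacting atoms. Partner A is `CC[N:4]=[N+:2]=[N-:1]`, which bears N1, N2 and N4, and partner B is `N#CC[C:3]1=[CH:8]CCCC1`, which bears C3 and C8. N4 carries the ethyl group. N2 stands between N4 and N1. As drawn, N2 bears the positive charge and N1 the negative one. C3 and C8 are the two alkene carbons of a six-membered ring. C3 has no hydrogen. It carries a methylene, and that methylene carries the cyano group. C8 carries one hydrogen.

The step drawn here, read from left to right, is a 1,3-dipolar cycloaddition of an azide to an alkene.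

Now the bookkeeping. Two bonds form: N4-C3 and N1-C8. C3-C8 drops to a single bond. N4-N2 drops to a single bond. The product holds a new five-membered ring of N4, N2, N1, C8 and C3, fused to the old ring at C3 and C8.

That leaves me with questions. How long are the new bonds at the transition state? How far has each come? Which partner gives electrons? Does the path stop at an intermediate? How high is the climb, and where does the step end?

I take the geometry now. The saddle point has 2.14 Å for N4-C3 and 2.08 Å for N1-C8 at the transition state, and it carries a single imaginary frequency of 377i cm-1. For comparison, I place an N4-C3 distance of 1.47 Å at the product end of the path beside an N1-C8 distance of 1.49 Å.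

Next, bond orders. Bond orders are Wiberg bond orders in the IAO basis and charges are IAO charges, at B3LYP-D3(BJ)/def2-SVP. I read N4-C3 with a bond order of 0.33 at the transition state and N1-C8 with a bond order of 0.41. Among the old bonds, I read N4-N2 with a bond order of 1.44 and C3-C8 with a bond order of 1.45. The two forming bonds have made 38% of their change in bond order on average. The transition state is early. The path runs in one stage.

I turn to the electrons. Partner B has given up 0.08 e of charge at the transition state, and partner A has taken up 0.08 e of charge at the transition state. I check the frontier orbitals as well: the gap from the HOMO of partner B to the LUMO of partner A at B3LYP-D3(BJ)/def2-SVP, 6.3 eV, is smaller than the gap from the HOMO of partner A to the LUMO of partner B at B3LYP-D3(BJ)/def2-SVP, 6.9 eV.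

Energy comes last. Unless the sentence names something else, read every energy as free energy (harmonic, 1 atm) at ωB97M-V/def2-TZVP on geometries from B3LYP-D3(BJ)/def2-SVP in the gas phase and every barrier as measured from the separated molecules. How high is the climb? The calculation gives a 34.7 kcal/mol barrier at ωB97M-V/def2-TZVP//B3LYP-D3(BJ)/def2-SVP in the gas phase, in free energy (harmonic, 1 atm), above the separated molecules. And the end of the step? Beyond the saddle point comes the ring product, with a reaction energy of -12.4 kcal/mol at ωB97M-V/def2-TZVP//B3LYP-D3(BJ)/def2-SVP in the gas phase, in free energy (harmonic, 1 atm), between the separate, relaxed molecules of the two sides.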